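The discussion starts at the reactant end of the path, where each partner still has every bond it is drawn with; the step as drawn is `COC(=O)[C:9](C)=[N+:1]=[N-:6].c1cc([C:5]#[CH:7])ccn1>>COC(=O)[C@@:9]1(C)[N:1]=[N:6][C:5](c2ccncc2)=[CH:7]1`. As drawn, from left to right, this step is a 1,3-dipolar cycloaddition of a diazo compound to an alkyne.

On the left, C9 carries a methyl group and an ester group and is joined to N1, which is joined in turn to the terminal atom N6; N1 bears the formal positive charge and N6 the formal negative one. In the other partner, C5 and C7 make up the triple bond: C7 is the terminal carbon with its hydrogen, and C5 is attached to a pyridine ring at the position opposite the ring nitrogen. Two bonds form, C9-C7 and N6-C5. The product holds a five-membered ring, and its members, going round, are C9, N1, N6, C5 and C7. C9-N1 drops to a single bond, and C7-C5 is drawn triple on the left and double on the right. The pyridine ring stays on C5.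

The structures alone leave open where the path reaches its summit and how the two new bonds share the change. That part belongs to the calculation. Unless something else is named, barriers are counted from the complex of the two partners and given in electronic energy, in the gas phase, at B3LYP-D3(BJ)/def2-SVP. The bond orders are of Wiberg's kind, in the IAO basis.

The atoms to look at on the climb are C9 and C7 in one forming bond, N6 and C5 in the other. 25% into the stretch of the path in which the bonds change, the electronic energy at B3LYP-D3(BJ)/def2-SVP in the gas phase stands at 19.9 kcal/mol above the complex of the two partners; C9-C7 is 2.20 Å long (bond order 0.26), N6-C5 is 2.45 Å long (0.16).

Where does the transition state lie? The transition state comes at 31% of the stretch of the path in which the bonds change. How high is the barrier? The climb to that saddle point comes out as a 20.6 kcal/mol barrier in electronic energy above the complex of the two partners at B3LYP-D3(BJ)/def2-SVP in the gas phase, with a 22.0 kcal/mol barrier in electronic energy above the complex of the two partners at ωB97M-V/def2-TZVP//B3LYP-D3(BJ)/def2-SVP in the gas phase beside it. Is this transition state early or late? Early or late is judged here by the bond orders: on average the two forming bonds have come 28% of their way at the transition state (early under 40%, late over 60%), which makes it early; the place on the way, in per cent of the stretch, is a second measure.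

Do C9-C7 and N6-C5 change together or one after the other? Along the path N6-C5 lags behind C9-C7. Placed on the path, C9-C7 is half changed at 39% of the stretch of the path in which the bonds change, and N6-C5 is half changed at 59% of that stretch. Along the path the bonds change in one stage.

The same two bonds, C9-C7 and N6-C5, are the ones to read at the next point. 97% into the stretch of the path in which the bonds change, the electronic energy at B3LYP-D3(BJ)/def2-SVP in the gas phase stands at 25.4 kcal/mol below the complex of the two partners; C9-C7 is 1.53 Å long (bond order 0.97), N6-C5 is 1.56 Å long (0.96). At 97% of that stretch the path is not yet at its end: the energy there lies 13.7 kcal/mol above the minimum at the product end of the path. The calculation gives a reaction energy that comes to -39.1 kcal/mol in electronic energy between the minima at the two ends of the path at B3LYP-D3(BJ)/def2-SVP in the gas phase.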